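`[Rh+2:1]<-1<-2<-3<-4(<-[cH]5[cH]4[cH]1[cH]3[cH-]25)(<-[n:6]1c(c2ccccc2c(Nc2ccc(Cl)cc2)n1)-c1[cH:4][nH]nc1)[O:5]C(=[O:3])C(C)(C)C>>[Rh+2:1]<-1<-2<-3<-4<-5(<-[cH]6[cH]1[cH-]2[cH]3[cH]46)([c:4]1c(cn[nH]1)-c1c2c(c(Nc3ccc(Cl)cc3)n[n:6]15)cccc2)<-[O:5]=C([OH:3])C(C)(C)C`

You asked what this step costs rhodium. Walk the drawing with me from the chlorine end. Start at the chlorine on the far benzene ring. Straight across that ring, an amine nitrogen bearing hydrogen joins it to a phthalazine, a ring with adjacent nitrogens fused to benzene. Through the first of those nitrogens you reach N6, held by Rh1, and the carbon beside N6 carries a pyrazole. In the pyrazole, C4 bears H4 and sits beside the ring nitrogen bearing hydrogen. On the metal's other side, O5 leads to a carbon that carries O3 and a tert-butyl group. The ligands on Rh1 at the start include cyclopentadienyl and pivalate. The drawing leaves it out, but at the start C4 is in contact with Rh1. In the drawing Rh1-C4 and H4-O3 form while C4-H4 breaks. What happens here is a metalation of an aromatic carbon by rhodium, with the proton passed to a bound carboxylate. The complex is a singly charged cation, treated without a counterion. Both geometries and energies are those of OrbMol v2, which is a neural network potential.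

The forecaster saw the structures, the kind of step and a remark on the starting form, and no number. It read the metal as a cationic, electron-poor centre under an unsubstituted ring, with O3 left free as a fairly strong internal base. It reasoned that the contact already in place had paid much of the cost of bringing the carbon-hydrogen bond up, leaving only a compact proton shuttle. It added that the fairly acidic hydrogen beside the ring nitrogen helped, and it settled on a modest barrier, with a little extra strain from twisting the link between the rings. It placed the saddle point roughly central but somewhat early on the metal side, with the metal-carbon bond almost formed and the proton partway to O3. It judged that a strong metal-aryl bond and a neutral acid held through O5 would be partly offset by the lost ion pairing, and it predicted mild exothermicity.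

Now read the calculated geometry, starting with the bond the metal gains. At the transition state Rh1-C4 measures 2.21 Å; it is 2.59 Å in the reactant form and 2.01 Å in the product form. The guess for Rh1-C4 at the transition state, 2.15 Å, came out 0.06 Å too short. Follow the proton next. C4-H4 goes from 1.08 Å in the reactant form to 1.27 Å in the transition structure. On C4-H4 at the saddle the forecaster offered 1.33 Å, which is 0.06 Å too long. H4-O3 is 1.37 Å at the saddle point and 0.98 Å in the product form. At the saddle point the angle C4-H4-O3 comes to 168°. The rest of the frame reads this way. Rh1-N6 is 2.05 Å in the reactant form, 2.06 Å at the saddle point and 2.07 Å in the product form; in the reactant form Rh1-O5 is 2.03 Å, at the transition state 2.06 Å, in the product form 2.14 Å. The angle N6-Rh1-C4 is 78° at the transition state and 77° in the product form.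

Energies come next. OrbMol v2 approximates ωB97M-V/def2-TZVPD, and a small network trained at this level on similar steps corrected its electronic energies. The electronic energies contain no zero-point energy, while a hydrogen moves in this step. Counting starts at the starting form, with gas-phase electronic energy. The step costs a climb of 6.8 kcal/mol to the saddle point. The path was followed from a single initial conformer. The barrier counts from the form with one free carboxylate arm, not from the chelate. On the barrier the forecaster named 10.5 kcal/mol, which is 3.7 kcal/mol too high. On the far side, the new acid stays on rhodium through O5. The second minimum sits 12.5 kcal/mol below the first, and the product form faces 19.3 kcal/mol for the reverse step. The guess for the end minus the start, -5.0 kcal/mol, was 7.5 kcal/mol too high.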